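The forecaster had the drawn structures, the list of bonds that change, the level and the medium; it had no number from the calculation, neither an energy nor a length. The step before it is `C=[CH:8][C:5](C)(C)[C:2](=C)[CH:9]=O>>C=[C:2]=[C:5](C)C.C=[CH:8][CH:9]=O`. In the drawing, C5 is a quaternary carbon that bears two methyl groups and links the vinyl carbon C8 to C2. C2 carries a methylene group and the formyl carbon C9. The two products are `C=[C:2]=[C:5](C)C` and `C=[CH:8][CH:9]=O`. C9-C8 forms, C5-C8 and C2-C9 break, and C5-C2 rises to a double bond. The reacting atoms C8, C5, C2 and C9 form a ring of four atoms at the transition state.

The forecaster reasoned that a cyclic array of only four atoms would be electronically unfavourable. It concluded that the barrier should be high on that account. It expected some relief from the formyl group. The carbonyl should accept electron density as the bond to C2 loosens. The methylene group on C2 should help the developing allene take up the electrons left at C2. The two methyl groups on C5 should stabilise the developing allene terminus. The forecaster judged that this relief would be partial and that the barrier would stay high.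

For the geometry, the forecaster assumed that all partners would stay close. It expected C5-C8 to be stretched well past its normal length and still clearly bonding. It thought that cleavage of this bond would be what turns C5 into an allene carbon. C9-C8 should be somewhat long at the saddle point. The forecaster reasoned that the formyl carbon would approach C8 only partially before the system relaxed to the enal. The forecaster pictured both partial bonds roughly midway between formed and broken. It also assumed that the two ends of the path would be roughly balanced in energy. From both points it inferred a transition state that would lie centrally along the path.

For the energies that now enter, the level is ωB97M-V/def2-TZVP//B3LYP-D3(BJ)/def2-SVP in the gas phase and the energies are given in electronic energy, unless something else is named; a barrier is counted from the minimum at the reactant end of the path. The path has a single stage, and the motion across its crest has a single imaginary frequency of 600i cm-1. The step as a whole comes to a 29.3 kcal/mol reaction energy in electronic energy between the minima at the two ends of the path at ωB97M-V/def2-TZVP//B3LYP-D3(BJ)/def2-SVP in the gas phase. At this level, the step is more uphill than the rough balance that the forecaster assumed. The climb is the next question. With the saddle point and the minima on both sides kept as optimised at B3LYP-D3(BJ)/def2-SVP, the barrier in electronic energy above the minimum at the reactant end of the path in the gas phase comes to 78.9 kcal/mol at B3LYP-D3(BJ)/def2-SVP, 84.5 kcal/mol at M06-2X/def2-TZVP and 84.0 kcal/mol at ωB97M-V/def2-TZVP. The blind forecast of 46.0 kcal/mol for the barrier in electronic energy above the minimum at the reactant end of the path at ωB97M-V/def2-TZVP//B3LYP-D3(BJ)/def2-SVP in the gas phase lies 38.0 kcal/mol under the calculated value.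

The geometry comes next, beginning with the bond that leaves C5. The calculation has it run from a C5-C8 distance of 1.52 Å at the reactant end of the path to a C5-C8 distance of 2.14 Å at the transition state. The forecast of 2.20 Å for C5-C8 is 0.06 Å longer than the calculated value and counts as a hit. On the forming side, the optimised structure has a C9-C8 distance of 1.71 Å. The forecast of 2.10 Å for C9-C8 is 0.39 Å longer than the calculated value. The path ends this bond at a C9-C8 distance of 1.48 Å at the product end of the path. The remaining bond in the list of those that break runs from a C2-C9 distance of 1.49 Å at the reactant end of the path to a C2-C9 distance of 1.55 Å at the transition state.

Distances alone leave open how far each bond has come. Here, by bond order is meant the Wiberg bond order in the IAO basis, by charge the IAO charge, at B3LYP-D3(BJ)/def2-SVP. The computed values are C9-C8 with a bond order of 0.70 at the transition state, C5-C8 with a bond order of 0.34 and C2-C9 with a bond order of 0.87. Inside the ring, the fourth link stands as C5-C2 with a bond order of 1.06. C9-C8 has covered 66% of the way to its product bond order, and C5-C8 has covered 65% of the way to its product bond order. C2-C9 has covered 16% of the way to its product bond order. C9-C8 is further along than C2-C9 at the transition state, and C5-C8 is further along than C2-C9 at the transition state. The motion itself tells the same three bonds apart. Of the stretching of the three forming and breaking bonds in the imaginary mode, C9-C8 makes up 52%. Of the stretching of the three forming and breaking bonds in the imaginary mode, C5-C8 makes up 43%. Of the stretching of the three forming and breaking bonds in the imaginary mode, C2-C9 makes up 4%. The step carries a synchronicity of 0.66 at the transition state. On average the three forming and breaking bonds stand at 49% of their change in bond order at the transition state. As to position along the path, the blind forecast that the transition state would be central holds: the transition state is central.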